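Which groups sit at the reacting atoms? The reaction as drawn is `[BH3-:7][NH3+:9].C/[CH:4]=[N:6]/C>>[BH2:7][NH2:9].C[CH2:4][NH:6]C`. The step drawn here, read from left to right, is a transfer of two hydrogens from an amine borane to an imine.

What does the amine borane `[BH3-:7][NH3+:9]` carry? Its boron, B7, bears three hydrogens, H7 among them, and its nitrogen, N9, bears three hydrogens, H9 among them. A single bond joins B7 and N9, with a formal negative charge on B7 and a formal positive charge on N9. Neither atom bears a carbon group.

What does the imine `C/[CH:4]=[N:6]/C` carry? C4 bears a methyl group and one hydrogen, and N6 bears a methyl group and no hydrogen. A double bond joins C4 and N6, and neither atom carries a formal charge.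

Where do the two hydrogens start and where do they end? H7 and H9 sit on neighbouring atoms of one molecule, B7 and N9, and the atoms that receive them, C4 and N6, are neighbours in the other. B7-H7 breaks and H7-C4 forms, so H7 passes from boron to carbon. H9-N9 breaks and H9-N6 forms, so H9 passes from one nitrogen to the other.

Which bonds between the other atoms change as drawn? C4-N6 drops to a single bond. B7-N9 is drawn single on both sides of the arrow.

What is new in the products? In `C[CH2:4][NH:6]C`, C4 now bears two hydrogens and N6 now bears one. In `[BH2:7][NH2:9]`, B7 and N9 each bear two hydrogens and carry no formal charge.

On geometries from B3LYP-D3(BJ)/def2-SVP throughout: electronic energies in the gas phase, with barriers from the separated molecules. This step's barrier reads 5.2 kcal/mol at B3LYP-D3(BJ)/def2-SVP and 12.7 kcal/mol at ωB97M-V/def2-TZVP, a move by +7.5 kcal/mol. That move has a median of +7.1 kcal/mol in its class (52 steps computed alike) and runs from +6.5 kcal/mol to +8.6 kcal/mol in eight of ten: this step lies inside that span. A next step of this class computed alike: its barrier at B3LYP-D3(BJ)/def2-SVP plus the class's median, give or take 1.5 kcal/mol, is what to expect at ωB97M-V/def2-TZVP: it held in eight of ten or more of these steps. For this step the sum is 12.3 kcal/mol and the barrier at ωB97M-V/def2-TZVP 12.7 kcal/mol: 0.4 kcal/mol apart, within the allowance; without the median added the miss is 7.5 kcal/mol; this step is one of the 52 steps counted.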